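Start with what is drawn, and ask what sits where: `CC(C)[C:6]([C:4]1=[C:7]([CH3:5])CCC1)=[O:3]>>CC(C)/[C:6](=[C:4]1\CCC[C:7]1=[CH2:5])[OH:3]`. C6 bears the isopropyl group and the oxygen O3, and it joins the ring at C4. The neighbouring ring atom C7 bears the methyl carbon C5. H5 is one of the hydrogens of that methyl group. The ring has five members, all of them carbon.

What has to change? H5-C5 breaks and H5-O3 forms. Across the drawn structures, C5-C7 rises to a double bond and C4-C6 rises to a double bond, while C7-C4 drops to a single bond and C6-O3 drops to a single bond. As drawn, from left to right, this step is a [1,5] sigmatropic shift of hydrogen from a methyl group, cis to the carbonyl group, to the oxygen of an enone or enal, giving a dienol.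

What should this cost? The forecaster reasoned that making an enol from a ketone would cost energy. It expected conjugation in the dienol to recover part of that loss. It expected the terminal methylene to be less favourable than the ring double bond of the reactant. The forecaster concluded that the product would lie above the reactant. The forecaster pictured H5 between C5 and O3 on a nearly planar carbon frame. It thought the H5-C5 bond would be a strong one to break. It reasoned that the uphill reaction would push the barrier higher still.

Before any figure can be trusted, one must ask what it counts. Unless something else is named, an energy here is an electronic energy at ωB97M-V/def2-TZVP on geometries from B3LYP-D3(BJ)/def2-SVP in the gas phase and a barrier is counted from the reactant at its lowest located minimum.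

How high is the saddle point, then? The calculation gives a 32.3 kcal/mol barrier above the reactant at its lowest located minimum, in electronic energy at ωB97M-V/def2-TZVP//B3LYP-D3(BJ)/def2-SVP in the gas phase. The blind forecast of 40.0 kcal/mol for the barrier in electronic energy above the reactant at its lowest located minimum at ωB97M-V/def2-TZVP//B3LYP-D3(BJ)/def2-SVP in the gas phase was 7.7 kcal/mol too high.

How much of that figure belongs to the method? One set of structures, the saddle point and the minima on both sides as optimised at B3LYP-D3(BJ)/def2-SVP, gives a barrier in electronic energy above the reactant at its lowest located minimum in the gas phase of 29.2 kcal/mol at B3LYP-D3(BJ)/def2-SVP, 33.1 kcal/mol at B3LYP-D3(BJ)/6-31G(d), 31.7 kcal/mol at M06-2X/def2-TZVP, 32.6 kcal/mol at ωB97X-D/def2-TZVP and 32.3 kcal/mol at ωB97M-V/def2-TZVP. What does each method do against the level that supplied the geometries? Going from B3LYP-D3(BJ)/def2-SVP to B3LYP-D3(BJ)/6-31G(d)//B3LYP-D3(BJ)/def2-SVP, in electronic energy in the gas phase, raises the barrier, counted from the reactant at its lowest located minimum, by 3.9 kcal/mol. Next, going from B3LYP-D3(BJ)/def2-SVP to M06-2X/def2-TZVP//B3LYP-D3(BJ)/def2-SVP, in electronic energy in the gas phase, raises the barrier, counted from the reactant at its lowest located minimum, by 2.5 kcal/mol. Then, going from B3LYP-D3(BJ)/def2-SVP to ωB97X-D/def2-TZVP//B3LYP-D3(BJ)/def2-SVP, in electronic energy in the gas phase, raises the barrier, counted from the reactant at its lowest located minimum, by 3.4 kcal/mol.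

Does the surrounding medium move the barrier? At B3LYP-D3(BJ)/def2-SVP, in electronic energy, a conductor-like polarizable continuum model of toluene in place of the gas phase moves the barrier, counted from the reactant at its lowest located minimum, by 0.7 kcal/mol: the two values count as about the same. Beside that, at B3LYP-D3(BJ)/def2-SVP, in electronic energy, the SMD (solvation model based on density) continuum model of toluene in place of the gas phase moves the barrier, counted from the reactant at its lowest located minimum, by 0.6 kcal/mol: the two values count as about the same. Finally, at B3LYP-D3(BJ)/def2-SVP, in electronic energy, a conductor-like polarizable continuum model of acetonitrile in place of the gas phase raises the barrier, counted from the reactant at its lowest located minimum, by 1.3 kcal/mol.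

Where does the step lead, and at what cost? The path has a 13.6 kcal/mol reaction energy between the minima at the two ends of the path, in electronic energy at ωB97M-V/def2-TZVP//B3LYP-D3(BJ)/def2-SVP in the gas phase. The step shows a 13.6 kcal/mol reaction energy between the minima at the two ends of the path, in electronic energy at B3LYP-D3(BJ)/def2-SVP in the gas phase. The calculation gives a 13.2 kcal/mol reaction energy between the reactant and the product, each at its lowest located minimum, in electronic energy at ωB97M-V/def2-TZVP//B3LYP-D3(BJ)/def2-SVP in the gas phase. The blind forecast of 11.0 kcal/mol for the reaction energy in electronic energy between the reactant and the product, each at its lowest located minimum at ωB97M-V/def2-TZVP//B3LYP-D3(BJ)/def2-SVP in the gas phase was 2.2 kcal/mol too low.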